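`CC(C)(C)[N+:4](=[CH2:1])[O-:8].N#C[C:5](C#N)=[CH2:2]>>CC(C)(C)[N:4]1[CH2:1][C:5](C#N)(C#N)[CH2:2][O:8]1`

`CC[N+:4](=[CH2:1])[O-:8].N#C[C:5](C#N)=[CH2:2]>>CC[N:4]1[CH2:1][C:5](C#N)(C#N)[CH2:2][O:8]1`

The two reactions shown share their class: either one, taken from left to right as drawn, is a 1,3-dipolar cycloaddition of a nitrone to an alkene.

Same in both reactions: the alkene, with C2 as its methylene end and two cyano groups on C5, and the nitrone core, where the methylene end C1 is double-bonded to N4 and N4 carries O8. Left-hand side, each time: two separate molecules, that nitrone and that alkene, with a positive formal charge drawn on N4 and a negative one on O8. Right-hand side, each time: one molecule, a ring of five atoms running N4, C1, C5, C2, O8 and closing back on N4, with no formal charges left.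

New on the right, for both reactions: C1-C5 forms and O8-C2 forms, each joining the nitrone part to the alkene part. Gone are two double bonds: C1-N4 drops to a single bond, and C5-C2 drops to a single bond.

Now the one change. The tert-butyl member has a tert-butyl group on N4, the ethyl member an ethyl group on N4. On the left-hand side that group sits on the positively charged nitrogen, an atom of the C1-N4 double bond, next to C1 and O8. On the right-hand side it sits on the ring nitrogen N4, directly on an atom whose bond has changed, next to C1 and O8, the two atoms that carry the new bonds.

Either member's reaction energy is a difference between the separate, relaxed molecules of the two sides: right-hand side less left-hand side; the four reaction energies are electronic energies, computed for the gas phase; reaction energies are ranked with their signs, the more negative being the lower, and not ranked at 1.0 kcal/mol or less apart; the same structures, those optimised at B3LYP-D3(BJ)/def2-SVP, are used at both levels.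

The tert-butyl member has a reaction energy of -18.9 kcal/mol at B3LYP/def2-SVP, the ethyl member one of -20.3 kcal/mol; the difference comes to 1.4 kcal/mol, and the lower value belongs to the ethyl member.

The tert-butyl member's reaction energy at B3LYP-D3(BJ)/def2-SVP amounts to -25.4 kcal/mol, the ethyl member's to -26.1 kcal/mol: a difference of 0.7 kcal/mol, too close to call.

Run the ethyl member's reaction forwards and the tert-butyl member's backwards, on paper: the energy of that exchange is the ethyl member's reaction energy less the tert-butyl member's.

The tert-butyl member's reaction energy shifts by -6.5 kcal/mol between B3LYP/def2-SVP and B3LYP-D3(BJ)/def2-SVP; the ethyl member's shifts by -5.8 kcal/mol; the difference was -1.4 kcal/mol and becomes -0.7 kcal/mol: a change of 0.7 kcal/mol.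

For this class the count runs over 286 pairs, which draw on 353 reactions: signs aside, the median is 6.9 kcal/mol for a reaction energy's shift and 0.7 kcal/mol for a difference's change, and 1.4 kcal/mol bounds the change in eight pairs out of ten; a lower member is named at B3LYP/def2-SVP in 188 pairs; at B3LYP-D3(BJ)/def2-SVP that member stays lower in 165, gives way in 2, and the call is too close in 21; this pair is part of that count.

If the pair is a new one of this class, no correction is applied: the difference at B3LYP/def2-SVP is taken over at B3LYP-D3(BJ)/def2-SVP, and eight times out of ten that misses by 1.4 kcal/mol or less; in 165 of the 188 ranked pairs the lower member stays the same; for a single reaction energy the median shift is 6.9 kcal/mol, two times the difference's 0.7 kcal/mol or more; what is measured is the change of level, not the error of either level.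

Held against that rule, this pair's difference changes by 0.7 kcal/mol, within the rule's 1.4 kcal/mol; the ranking that can be given at B3LYP/def2-SVP, with the ethyl member lower, is too close to call at B3LYP-D3(BJ)/def2-SVP.

How often such an estimate holds was counted on some computed cases of the class; for further cases it may hold less often.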